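The bonds that form and break are set out in the step itself: `[Au+:7]<-1(<-[C:2](#[C:5]1C)c1c([NH2:6])c(C(N/N=C(/c2ccccn2)C)=[O:3])ccc1)<-[P:4](C(C)C)(C(C)C)C(C)C>>[Au:7](<-[P:4](C(C)C)(C(C)C)C(C)C)[C:2]1=[C:5](C)[NH2+:6]c2c1cccc2C(=[O:3])N/N=C(\C)c1ccccn1`. As the drawing has it, C5-N6 forms, and Au7-C5 breaks. The step is the closure of a five-membered ring by a neighbouring heteroatom on a gold-bound alkyne. Arrows mark ligand atoms that lend electrons to the metal, and neighbouring carbons with arrows are held side-on as one unit. In the starting complex Au7 holds triisopropylphosphine, and Au7 also holds the alkyne through C2 and C5. The origin of the structures and energies is OrbMol v2, which is a neural network potential. C2 carries the aryl ring and C5 a methyl group; N6, with H6 on it, sits on the ring carbon next to the one bonded to C2, and the ring carbon beyond holds the amide whose oxygen is O3. The system carries a single positive charge, with no counterion.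

The forecaster had the drawing, the kind of step, the method and a note on the starting form, and no number. The forecaster reasoned that the cationic gold, though somewhat tempered by the strongly donating phosphine, still polarised the triple bond, and that the metal slipped from its side-on hold to a single bond with C2, leaving C5 open to attack with help from its methyl group. The forecaster judged N6 a weak nucleophile, its lone pair drawn into the ring and toward the ortho acyl group, and reasoned that the endo closure obliged it to reach across an alkyne unit that had to bend, which pointed to a moderate barrier rather than a tiny one. The product gained a strong gold-vinyl sigma bond and a new carbon-nitrogen bond, yet it placed charge on a non-aromatic ammonium nitrogen and disrupted the indole-type conjugation. The forecaster judged that O3 could hydrogen-bond to the acidic hydrogens on nitrogen and offset much of that cost, leaving the step mildly exothermic. With the two ends nearly balanced, the saddle point was placed roughly central to slightly late.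

C5-N6 is 2.31 Å at the saddle point and 1.50 Å in the second minimum, and the forecast of 2.00 Å for C5-N6 at the saddle was 0.31 Å too short. Au7-C5 stands at 2.72 Å at the saddle, against 2.28 Å in the first minimum and 3.06 Å in the second minimum; the guess of 2.70 Å for Au7-C5 at the saddle point proved 0.02 Å too short. Au7-C2 measures 2.11 Å at the transition state, against 2.27 Å in the first minimum and 2.07 Å in the second minimum. C2-C5 goes from 1.23 Å in the first minimum to 1.26 Å in the transition structure and to 1.34 Å in the second minimum. The angle Au7-C2-C5 reads 104° at the transition state, against 75° in the first minimum and 127° in the second minimum. Au7-P4 is 2.31 Å in the first minimum, 2.31 Å in the transition state and 2.33 Å in the second minimum. In the first minimum H6···O3 is 1.9 Å, at the transition state 1.9 Å, in the second minimum 2.2 Å.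

OrbMol v2 approximates ωB97M-V/def2-TZVPD, and a small network trained at that level on like steps corrected its electronic energies. The electronic energies hold no zero-point energy. Gas-phase electronic energy is meant, counted from the starting minimum, except where stated. The step passes over a barrier of 11.7 kcal/mol in electronic energy. The path started from one initial conformer. For the barrier in electronic energy the guess stood at 17.0 kcal/mol, 5.3 kcal/mol too high. The end lies 14.3 kcal/mol below the start in electronic energy, and the guess of -5.0 kcal/mol for end minus start in electronic energy came out 9.3 kcal/mol too high. Thermal terms were taken from the uncorrected potential. The step carries 12.6 kcal/mol as the free energy of activation at 298 K and one atmosphere (low modes after Grimme), and in free energy at 298 K, end minus start is -10.3 kcal/mol.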